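In `CCS[C@@H]1C[C@H:5]2[C:3](C(=O)OC)=[CH:1][C@@H:9]1[C:8](=O)[O:4]2>>CCS[C@@H]1C[CH:5]=[C:3](C(=O)OC)[CH:1]=[CH:9]1.O=[C:8]=[O:4]` two bonds have to be broken, C9-C8 and C5-O4, and no new bond joins atoms that were apart. The step drawn here, read from left to right, is a retro-Diels-Alder loss of carbon dioxide from the bicyclic adduct of a 2-pyrone and an alkene. The reactant, `CCS[C@@H]1C[C@@H:5]2[O:4][C:8](=O)[C@H:9]1[CH:1]=[C:3]2C(=O)OC`, has two bridgehead carbons, C5 and C9, each bearing one hydrogen, and three two-atom bridges run between them, giving six-membered rings throughout. One bridge is the lactone unit: O4 is bonded to C5, and C8, the carbonyl carbon, is bonded to C9. Another bridge is the alkene, with C3 bonded to C5 and C1 bonded to C9; C3 carries the methyl ester group and C1 one hydrogen. The remaining bridge is saturated: a methylene group on C5 and, on C9, a methine carbon that carries the ethylthio group. The lactone bridge leaves as `O=[C:8]=[O:4]`, in which O4-C8 rises to a double bond. The ring carbons make up `CCS[C@H]1[CH:9]=[CH:1][C:3](C(=O)OC)=[CH:5]C1`, a cyclohexadiene: C9-C1 and C3-C5 each rise to a double bond and C1-C3 drops to a single bond. The ester group now stands on an inner carbon of the diene, and the carbon with the ethylthio group is joined to C9, an end of the diene. Barriers from the reactant at its lowest located minimum, in electronic energy, in the gas phase, on geometries optimised at B3LYP-D3(BJ)/def2-SVP. From B3LYP-D3(BJ)/def2-SVP to ωB97M-V/def2-TZVP this step's barrier goes from 33.5 kcal/mol to 39.9 kcal/mol: by +6.4 kcal/mol. Its class, 244 steps computed alike, has a median of +6.9 kcal/mol for that change, with eight of ten from +6.3 kcal/mol to +7.3 kcal/mol: this step lies inside that span. For a next step computed alike expect the barrier at ωB97M-V/def2-TZVP within 0.6 kcal/mol of its barrier at B3LYP-D3(BJ)/def2-SVP plus the class's median: eight of ten or more of the counted steps lay inside. Taken as it is, this step's barrier at B3LYP-D3(BJ)/def2-SVP misses the one at ωB97M-V/def2-TZVP by 6.4 kcal/mol; once the median is added the distance is 0.5 kcal/mol (the sum: 40.4 kcal/mol): within the allowance. The 244 steps counted include this step.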